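`C[N+:6](=[CH2:1])[N-:2]C(=O)C(F)(F)F.CS(=O)(=O)[C:8](C)=[CH2:9]`

What happens to the barrier and to the transition state of this cycloaddition when the group on C8 of the alkene is acetyl in place of methylsulfonyl?

The reaction as drawn for the methylsulfonyl member is `C[N+:6](=[CH2:1])[N-:2]C(=O)C(F)(F)F.CS(=O)(=O)[C:8](C)=[CH2:9]>>CS(=O)(=O)[C@:8]1(C)[CH2:1][N:6](C)[N:2](C(=O)C(F)(F)F)[CH2:9]1`. The dipole `[CH2:1]=[N+:6](C)[N-:2]C(=O)C(F)(F)F` has a methylene end, C1, bonded to N6, which carries a methyl group and the positive charge; N2 bears the negative charge and a trifluoroacetyl group. The alkene `[CH2:9]=[C:8](C)S(C)(=O)=O` has a bare methylene end, C9, double-bonded to C8, and C8 holds a methyl group and the methylsulfonyl group. In the acetyl member the alkene is `[CH2:9]=[C:8](C)C(C)=O`, and the dipole stays as it is. The one change sits directly on C8, an atom that gains a bond. Two bonds form, C1-C8 and N2-C9. The product of the methylsulfonyl member is `CN1C[C@@](C)(S(C)(=O)=O)CN1C(=O)C(F)(F)F`.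

From these structures the forecaster reasoned that the acetyl group would pull electron density out of the alkene through its pi system. The forecaster argued that the methylsulfonyl group would have no such pi system and would activate the double bond less. The forecaster also expected the tetrahedral sulfonyl group to raise the transition state at the carbon where it sits. The sulfonyl oxygens should repel the dipole nitrogen as well. The forecaster concluded that the acetyl member should have the lower barrier, and it guessed a definite gap between the two.

The setting, unless another is named: electronic energy, ωB97M-V/def2-TZVP//B3LYP-D3(BJ)/def2-SVP, the gas phase, with a barrier measured from the separated molecules. The blind forecast that the acetyl member would have the lower barrier does not hold: the barrier in electronic energy above the separated molecules at ωB97M-V/def2-TZVP//B3LYP-D3(BJ)/def2-SVP in the gas phase for the acetyl member, 8.4 kcal/mol, is higher than that for the methylsulfonyl member, 4.7 kcal/mol. Concerning the size of the gap, the blind forecast of 3.0 kcal/mol for the gap by which the acetyl member would lie below the other, both barriers taken in electronic energy above the separated molecules at ωB97M-V/def2-TZVP//B3LYP-D3(BJ)/def2-SVP in the gas phase, came out 6.7 kcal/mol too large. With the group on C8 exchanged, the barrier in electronic energy above the separated molecules at ωB97M-V/def2-TZVP//B3LYP-D3(BJ)/def2-SVP in the gas phase of the methylsulfonyl member lies 3.7 kcal/mol below that of the acetyl member.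

The transition state of the methylsulfonyl member is endo; that of the acetyl member is endo and s-cis, with the oxygen of the carbonyl group on the same side of its bond to C8 as the double bond C8-C9. The group stands on C8. The bond to look at now is C1-C8. C1-C8 at the transition state of the acetyl member, 2.35 Å, is longer than that bond at the transition state of the methylsulfonyl member, 2.28 Å. Bond orders are Wiberg bond orders in the IAO basis, at B3LYP-D3(BJ)/def2-SVP. In these terms, the share of its change in bond order that C1-C8 has made at the transition state of the methylsulfonyl member, 33%, is larger than that at the transition state of the acetyl member, 27%.

The other forming bond is N2-C9. Across the pair, the two members are about the same in the N2-C9 distance and the share of its change in bond order that N2-C9 has made, all at the transition state. Between the two forming bonds, N2-C9 and C1-C8 are about equally far along at the transition state of the methylsulfonyl member. As for the place on the path, the transition state is early in both members. Where the step ends, the reaction energy in electronic energy between the separate, relaxed molecules of the two sides at ωB97M-V/def2-TZVP//B3LYP-D3(BJ)/def2-SVP in the gas phase for the acetyl member, -43.0 kcal/mol, is higher than that for the methylsulfonyl member, -47.0 kcal/mol.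

Does the C1-C8 distance at the transition state go along with the barrier in this pair?

In this pair the lower barrier in electronic energy above the separated molecules at ωB97M-V/def2-TZVP//B3LYP-D3(BJ)/def2-SVP in the gas phase goes with the shorter C1-C8 distance at the transition state.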